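Bonds to make and break, read off the labels of `FC(F)(F)[C:4]#[N+:1][O-:7].CO/[CH:5]=[CH:2]/[N+](=O)[O-]>>CO[C@H:5]1[C:4](C(F)(F)F)=[N:1][O:7][C@@H:2]1[N+](=O)[O-]`: C4-C5 and O7-C2 are the two new bonds, and C5-C2 drops to a single bond. C4-N1 is drawn triple on the left and double on the right. No pair of atoms bonded on the left comes apart on the right, and every atom of both reactants ends up in the one product.

Left-hand partner, a nitrile oxide: C4 carries the trifluoromethyl group and is joined to N1, and N1 is joined to O7. As drawn, N1 has a formal plus and O7 a formal minus. That makes a chain of three atoms, and its two ends, C4 and O7, are the atoms that take on new bonds. Right-hand partner, an alkene: C5 carries the methoxy group and C2 the nitro group, the two groups trans across C5-C2. Each of these two carbons has one hydrogen and keeps it.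

Which end meets which? The drawn product settles that: C4 is bonded to C5, the methoxy carbon, and O7 to C2, the nitro carbon. Going round the ring: C5, C4, N1, O7, C2 and back to C5. That is a five-membered ring with nitrogen and oxygen side by side, and its one double bond stands between C4 and N1. In the product N1 and O7 carry no formal charge. The trifluoromethyl, methoxy and nitro groups stay on the atoms they started on, and C5 and C2 are now stereocentres, each drawn with a defined configuration.

At the saddle point the reacting atoms form a ring of five atoms: C4, N1, O7, C2 and C5. How high is that saddle point?

No structure was relaxed in a solvent: each number there rests on single points at the gas-phase geometries and is set against the gas phase; energies are electronic, at B3LYP-D3(BJ)/def2-SVP, the barrier counted from the complex of the two partners; 0.5 kcal/mol or less counts as about the same. The calculation gives this step a barrier of 18.7 kcal/mol in the gas phase. With the conductor-like model, acetonitrile leaves the barrier unchanged to the tenth of a kcal/mol; toluene leaves it unchanged to the tenth of a kcal/mol: both count as about the same as in the gas phase. With SMD, acetonitrile leaves the barrier unchanged to the tenth of a kcal/mol; toluene raises it by 0.5 kcal/mol: both count as about the same as in the gas phase. For each solvent the two continuum models, the conductor-like one and SMD, give barriers within 0.5 kcal/mol of each other. By charge is meant the IAO charge. The labelled atoms, as drawn, are C4, N1 and O7 of the nitrile oxide and C5 and C2 of the alkene: C4-C5 and O7-C2 are the new bonds, C5-C2 drops to a single bond, and C4-N1 goes from drawn triple to drawn double. The labelled atoms bear 0.34 e less charge, whatever its sign, at the transition state than at the reactant end of the path. Of every 100 steps computed alike whose labelled atoms bear over 0.10 e less charge, signs aside, at the transition state, acetonitrile in the conductor-like model lowers the barrier in 31, leaves it about the same in 36 and raises it in 33: this step is one of the 36 with about the same barrier; in SMD acetonitrile leaves this step's barrier about the same.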